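We begin with the frontier orbitals of the two molecules on the board, and to keep them apart we name them: partner A is `[N-:2]=[N+:4]=[N:3]c1cccc(Cl)c1`, which bears N2, N3 and N4, and partner B is `C/[CH:6]=[CH:1]\[N+](=O)[O-]`, which bears C1 and C6. Partner A brings the HOMO of partner A at -6.6 eV at B3LYP-D3(BJ)/def2-SVP and the LUMO of partner A at -1.3 eV at B3LYP-D3(BJ)/def2-SVP. Partner B brings the HOMO of partner B at -8.0 eV at B3LYP-D3(BJ)/def2-SVP and the LUMO of partner B at -2.5 eV at B3LYP-D3(BJ)/def2-SVP. Which pairing of a filled orbital with an empty one is the closer? The gap from the HOMO of partner A to the LUMO of partner B at B3LYP-D3(BJ)/def2-SVP, 4.1 eV, is smaller than the gap from the HOMO of partner B to the LUMO of partner A at B3LYP-D3(BJ)/def2-SVP, 6.6 eV.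

Now we write out the whole step: `Clc1cccc([N:3]=[N+:4]=[N-:2])c1.C/[CH:6]=[CH:1]\[N+](=O)[O-]>>C[C@@H:6]1[N:3](c2cccc(Cl)c2)[N:4]=[N:2][C@@H:1]1[N+](=O)[O-]`. As drawn, from left to right, this step is a 1,3-dipolar cycloaddition of an azide to an alkene. We read the drawing. N3 carries the chlorophenyl ring, C1 carries the nitro group and C6 carries the methyl group. Two bonds form, N3-C6 and N2-C1, and the double bonds C6-C1 and N3-N4 drop to single bonds. The product holds a five-membered ring of three nitrogen atoms and two carbon atoms.

Charges are IAO charges and bond orders are Wiberg bond orders in the IAO basis, at B3LYP-D3(BJ)/def2-SVP. Does one new bond run ahead of the other, and how far has each come at the saddle point? The optimised structure has N3-C6 at 2.10 Å and N2-C1 at 2.13 Å at the transition state. In bond order, the same point carries N3-C6 with a bond order of 0.36 and N2-C1 with a bond order of 0.36. At the transition state, N3-C6 and N2-C1 are about equally far along. Along the path N3-C6 and N2-C1 change together, and the path runs in one stage. Where does the saddle point lie between the two ends? The two forming bonds have made 37% of their change in bond order on average at the transition state, and the transition state is early.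

Does either partner hand electrons to the other by then? We find a net charge of 0.00 e on partner A at the transition state and a net charge of 0.00 e on partner B at the transition state.

Next we turn to energies: unless something else is named, an energy here is a free energy (low modes after Grimme, 1 M) at ωB97X-D/def2-TZVP on geometries from B3LYP-D3(BJ)/def2-SVP in the gas phase and a barrier is counted from the separated molecules. What does it cost to bend each partner into its shape at the saddle point? The electronic distortion energy of partner A at B3LYP-D3(BJ)/def2-SVP in the gas phase, 21.7 kcal/mol, is larger than that of partner B, 9.0 kcal/mol. What do the bent partners get back from each other? The calculation gives an electronic interaction energy of -18.6 kcal/mol between the two distorted partners at the transition state at B3LYP-D3(BJ)/def2-SVP in the gas phase.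

How high is the pass, then? We arrive at a barrier that comes to 32.9 kcal/mol in free energy (low modes after Grimme, 1 M) above the separated molecules at ωB97X-D/def2-TZVP//B3LYP-D3(BJ)/def2-SVP in the gas phase. And where does the step end? It closes with a -9.1 kcal/mol reaction energy in free energy (low modes after Grimme, 1 M) between the separate, relaxed molecules of the two sides at ωB97X-D/def2-TZVP//B3LYP-D3(BJ)/def2-SVP in the gas phase.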